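The forecaster's first thought on seeing `C[NH:9][O:2][CH:4](O)[CH2:6]O` go to `C/[N:9]=[O+:2]\[CH-:4]O` and `O[CH3:6]` was that of a cyclic fragmentation. The drawn structures say what must happen: N9-H9 breaks, C4-C6 breaks, and C6-H9 forms, so the methylene carbon C6 leaves with its hydroxyl group and the hydrogen from nitrogen as methanol. What stays is drawn with a positive formal charge on O2 and a negative one on C4. The atoms H9, N9, O2, C4 and C6 close a ring of five.

The forecaster reasoned that a ring of five, hydrogen included, would be a tighter arrangement than the ring of six through which hydrogen shifts of this sort usually go. It expected this geometry to make the barrier a costly one. The forecaster also argued that the products would carry separated charges, and it thought that the hydroxyl group on C4 would give the negative carbon only weak support. A neutral, saturated starting material going to such a pair of products should, in the forecaster's view, climb a long way in energy. From that the forecaster concluded that the transition state should look like the products. It pictured the carbon-carbon bond as already long at that point. The hydrogen was expected to have moved some way toward C6, and the forecaster thought that its bond to nitrogen would be stretched but not yet let go.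

Now to what the calculation gives, geometry before energy. In the starting material the carbon-carbon bond is an ordinary single bond, with a C4-C6 distance of 1.53 Å at the reactant end of the path. At the saddle point the calculation finds a C4-C6 distance of 2.39 Å at the transition state. On this length, the forecast of 2.22 Å for C4-C6 came out 0.17 Å too short. The bond from nitrogen to hydrogen starts with an N9-H9 distance of 1.02 Å at the reactant end of the path. The calculation then gives an N9-H9 distance of 1.35 Å at the transition state, and the forecast of 1.38 Å for N9-H9 came out 0.03 Å too long, which counts as a hit. On the other side of the moving hydrogen, the saddle point shows a C6-H9 distance of 1.36 Å, against a C6-H9 distance of 1.10 Å at the product end of the path.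

What moves at the top of the barrier? The calculation finds a single imaginary frequency of 1463i cm-1. Within that motion, of the stretching of the three forming and breaking bonds in the imaginary mode, C6-H9 makes up 50%, and of the stretching of the three forming and breaking bonds in the imaginary mode, N9-H9 makes up 50%. For the carbon-carbon bond, of the stretching of the three forming and breaking bonds in the imaginary mode, C4-C6 makes up 0%.

The next question is how far each bond has come. A word on the measures used: charges are IAO charges and bond orders are Wiberg bond orders in the IAO basis, at B3LYP-D3(BJ)/def2-SVP. By these measures the calculation gives C4-C6 with a bond order of 0.26 at the transition state and N9-H9 with a bond order of 0.42. For the two bonds to the hydrogen, at the transition state, C6-H9 and N9-H9 are about equally far along, and along the path C6-H9 and N9-H9 change together. For the two breaking bonds, at the transition state, N9-H9 is less advanced than C4-C6. The bond between C4 and O2 is drawn single on both sides of the arrow, and the calculation gives C4-O2 with a bond order of 1.29 at the transition state. Over the whole set, the three forming and breaking bonds have made 60% of their change in bond order on average. On the place of the saddle point along the path, the blind forecast that the transition state would be late holds: the saddle point is late.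

That leaves the energies. For these, the level is M06-2X/def2-TZVP//B3LYP-D3(BJ)/def2-SVP in the gas phase and the energies are given in electronic energy, unless something else is named; a barrier is counted from the minimum at the reactant end of the path. From one end of the path to the other the calculation gives a reaction energy of 56.1 kcal/mol in electronic energy between the minima at the two ends of the path at M06-2X/def2-TZVP//B3LYP-D3(BJ)/def2-SVP in the gas phase. The climb to the saddle point comes out as an 80.9 kcal/mol barrier in electronic energy above the minimum at the reactant end of the path at M06-2X/def2-TZVP//B3LYP-D3(BJ)/def2-SVP in the gas phase. On this height, the blind forecast of 58.0 kcal/mol for the barrier in electronic energy above the minimum at the reactant end of the path at M06-2X/def2-TZVP//B3LYP-D3(BJ)/def2-SVP in the gas phase came out 22.9 kcal/mol too low.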